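`C/[CH:1]=[CH:2]/[CH:8]=[CH:4]/Cl.C[CH:6]=[O:3]>>C[C@@H:1]1[CH:2]=[CH:8][C@H:4](Cl)[C@H:6](C)[O:3]1`

`C/[CH:1]=[CH:2]/[CH:8]=[CH:4]/C#N.C[CH:6]=[O:3]>>C[C@@H:1]1[CH:2]=[CH:8][C@H:4](C#N)[C@H:6](C)[O:3]1`

As drawn, from left to right, either reaction is a hetero-Diels-Alder reaction of a diene with a heterodienophile.

The chloro member and the cyano member start from the same aldehyde, acetaldehyde, with C6 as its carbonyl carbon, O3 as its carbonyl oxygen and a methyl group on C6. The diene has the same carbon chain in each member: it runs C1, C2, C8, C4, with double bonds at C2-C1 and C4-C8, a single bond at C8-C2 and a methyl group on C1. The bond changes are also the same in each member. Two new bonds form, C4-C6 and C1-O3. C6-O3, C2-C1 and C4-C8 each drop to a single bond, and C8-C2 rises to a double bond. Every atom of both partners ends up in the product, with nothing split off. The one group that is changed sits on C4: a chlorine atom in the chloro member, a cyano group in the cyano member. C4 is one end of the new C4-C6 bond, so this group stands directly on a reacting atom. Each product is a six-membered ring made of O3, C1, C2, C8, C4 and C6. It keeps the methyl groups on C1 and C6 and the varied group on C4, and these three ring carbons are drawn as stereocentres.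

Which barrier is the lower is said only for gaps over 1.0 kcal/mol; every barrier below is an electronic energy at B3LYP-D3(BJ)/def2-SVP; the two barriers have the same kind of zero: the separated molecules; both media use one set of geometries, optimised in the gas phase.

The chloro member's barrier stands at 18.0 kcal/mol and the cyano member's at 18.9 kcal/mol in the gas phase; the gap, 0.9 kcal/mol, is too close to call.

In a conductor-like polarizable continuum model of toluene one finds a barrier of 19.1 kcal/mol for the chloro member and of 20.2 kcal/mol for the cyano member; between the two lies a gap of 1.1 kcal/mol, the chloro member being the lower.

Going from the gas phase to the conductor-like model of toluene, the barrier of the chloro member moves by +1.1 kcal/mol, that of the cyano member by +1.3 kcal/mol; taken as the cyano member's barrier less the chloro member's, the gap is +0.9 kcal/mol in the gas phase and +1.1 kcal/mol in the conductor-like model of toluene, a move of 0.2 kcal/mol.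

Over 507 counted pairs, made of 515 reactions of this class, a single barrier moves by a median of 0.5 kcal/mol, the gap of a pair by a median of 0.3 kcal/mol, signs left aside; eight of ten gaps stay within 0.7 kcal/mol; of the 355 pairs whose gap is called in the gas phase, the order in the conductor-like model of toluene is the same in 337, the reverse in none and too close to call in 18; this pair is one of those counted.

When a further pair of the class is taken up, the estimate of the gap in the conductor-like model of toluene is the gap in the gas phase, to within 0.7 kcal/mol in eight cases of ten; a single barrier moves further, though by less than twice as much: 0.5 kcal/mol in the median against 0.3 kcal/mol; these numbers are on the change of medium alone, not on how true the continuum model is.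

The gap of this pair moves by 0.2 kcal/mol, which lies within the 0.7 kcal/mol that covers eight cases of ten; in the gas phase the two are too close to call; in the conductor-like model of toluene the chloro member has the lower barrier.

How often such an estimate holds was counted on some computed cases of the class; for further cases it may hold less often.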